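What would a forecaster think first on seeing `Fc1ccccc1[C:4]#[N+:1][O-:8].[CH:2]#[CH:5]>>Fc1ccccc1-[c:4]1[n:1][o:8][cH:5][cH:2]1`? The forecaster reasoned that the new five-membered ring would make the step strongly downhill. The step drawn here, read from left to right, is a 1,3-dipolar cycloaddition of a nitrile oxide to an alkyne. To read the structures, partner A is `[O-:8][N+:1]#[C:4]c1ccccc1F`, which bears N1, C4 and O8, and partner B is `[CH:2]#[CH:5]`, which bears C2 and C5. In partner A, C4 carries the fluorinated benzene ring and is joined by a triple bond to N1, which bears a formal positive charge. N1 in turn carries O8, which bears a formal negative charge. Partner B is a bare triple bond between C2 and C5. In the product, C4, N1, O8, C5 and C2 make up a five-membered ring. Two bonds form, C4-C2 and O8-C5, and they close that ring.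

The forecaster reasoned that a strongly downhill step should have its transition state on the reactant side. It reasoned that little bond formation should be needed to reach the saddle point, and that both forming bonds should still be long there. The forecaster judged partner B to be unactivated, and it reasoned that counting from the complex of the two partners should add a little to the barrier. The forecaster thought that the fluorine should lower the orbitals of the dipole a little, and it expected a small acceleration from that.

A careful reader now has to ask what the path looks like, how long the forming bonds are, how far they have come, and how high the saddle point stands.

How many stages does the path have? The path has a single stage. At the saddle point the reacting atoms form a ring of five atoms. What are the distances across that ring? The optimised structure has a C4-C2 distance of 2.21 Å at the transition state; the forecast of 2.22 Å for C4-C2 is 0.01 Å longer than the calculated value and counts as a hit. On the other side of the ring the structure has an O8-C5 distance of 2.34 Å, and the forecast of 2.32 Å for O8-C5 is 0.02 Å shorter than the calculated value and counts as a hit. As a yardstick for both, the calculation offers a C4-C2 distance of 1.44 Å at the product end of the path and an O8-C5 distance of 1.34 Å.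

Lengths alone leave open how much bonding is present, and that question needs bond orders. Here the bond orders are of Wiberg's kind, in the IAO basis and the charges are IAO charges, at B3LYP-D3(BJ)/def2-SVP. The two new bonds appear as C4-C2 with a bond order of 0.27 at the transition state and O8-C5 with a bond order of 0.21. The bonds that the partners bring along come in as N1-O8 with a bond order of 1.44, C4-N1 with a bond order of 2.07 and C2-C5 with a bond order of 2.68. How far along does that put the new bonds? C4-C2 stands at 22% of its change in bond order, and O8-C5 stands at 17% of its change in bond order. On average the two forming bonds stand at 20% of their change in bond order. The blind forecast that the transition state would be early holds: the transition state is early.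

What do the frontier orbitals offer? Partner A brings the HOMO of partner A at -6.6 eV at B3LYP-D3(BJ)/def2-SVP and the LUMO of partner A at -1.7 eV at B3LYP-D3(BJ)/def2-SVP. Partner B brings the HOMO of partner B at -8.0 eV at B3LYP-D3(BJ)/def2-SVP and the LUMO of partner B at 1.0 eV at B3LYP-D3(BJ)/def2-SVP. Which pairing has the narrower gap? The gap from the HOMO of partner B to the LUMO of partner A at B3LYP-D3(BJ)/def2-SVP, 6.2 eV, is smaller than the gap from the HOMO of partner A to the LUMO of partner B at B3LYP-D3(BJ)/def2-SVP, 7.6 eV.

Energies come next, and for them the setting, unless another is named: electronic energy, ωB97M-V/def2-TZVP//B3LYP-D3(BJ)/def2-SVP, the gas phase, with a barrier measured from the complex of the two partners. Which partner pays for the deformation? The electronic distortion energy of partner A at B3LYP-D3(BJ)/def2-SVP in the gas phase, 17.0 kcal/mol, is larger than that of partner B, 4.7 kcal/mol. Against that cost the calculation sets an electronic interaction energy of -11.1 kcal/mol between the two distorted partners at the transition state at B3LYP-D3(BJ)/def2-SVP in the gas phase. How much energy separates the two ends of the step? The path spans a -79.2 kcal/mol reaction energy in electronic energy between the minima at the two ends of the path at ωB97M-V/def2-TZVP//B3LYP-D3(BJ)/def2-SVP in the gas phase.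

That leaves the height of the saddle point. With the saddle point and the minima on both sides kept as optimised at B3LYP-D3(BJ)/def2-SVP, the barrier in electronic energy above the complex of the two partners in the gas phase comes to 16.1 kcal/mol at B3LYP-D3(BJ)/def2-SVP, 14.3 kcal/mol at B3LYP-D3(BJ)/6-31G(d), 15.8 kcal/mol at PBE0-D3(BJ)/def2-SVP, 15.9 kcal/mol at PBE0-D3(BJ)/def2-TZVP and 18.5 kcal/mol at ωB97M-V/def2-TZVP. The blind forecast of 12.5 kcal/mol for the barrier in electronic energy above the complex of the two partners at ωB97M-V/def2-TZVP//B3LYP-D3(BJ)/def2-SVP in the gas phase lies 6.0 kcal/mol under the calculated value.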